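`C[S@@:8]([CH2:1][CH3:5])=[N:9]S(=O)(=O)c1ncco1`

Let us start with what sits on the board. Sulfur S8 carries a methyl group, an ethyl group and a double bond to nitrogen N9. The ethyl group is attached through C1, and its end carbon C5 bears H5. Nitrogen N9 is bound to a sulfonyl group, and that sulfonyl group is attached to an oxazole ring.

We write the step as `C[S@@:8]([CH2:1][CH3:5])=[N:9]S(=O)(=O)c1ncco1>>[CH2:5]=[CH2:1].C[S:8][NH:9]S(=O)(=O)c1ncco1`.

The step drawn here, read from left to right, is a syn elimination of a sulfilimine over five centres, the nitrogen taking the beta hydrogen, giving an alkene and a sulfenamide.

In the drawing, H5-N9 forms, H5-C5 breaks, C1-S8 breaks, and C5-C1 rises to a double bond.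

What would one expect from these structures alone? The forecaster reasoned that N9 would act as the internal base. It reasoned that the sulfonyl group and its ring would make N9 a weaker base, which should raise the barrier. The forecaster argued that the same pull should weaken the sulfur-nitrogen bond and make sulfur a better leaving group. It concluded that the two effects should partly cancel. The forecaster assumed that C5 would offer its hydrogen with no extra acidity. It judged that this nitrogen should be a better internal base than a sulfoxide oxygen, and that the barrier should sit somewhat below that of a sulfoxide pyrolysis.

For the overall balance, the forecaster reasoned that H5-C5 and C1-S8 would be traded for a carbon-carbon pi bond and H5-N9. It thought that the weak sulfur-nitrogen double bond would relax to a single bond. It argued that the sulfonyl group should pull the energy down by stabilising the sulfenamide nitrogen. The forecaster concluded that the reaction should still end on the uphill side.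

Now we need numbers. The setting, unless another is named: electronic energy, ωB97M-V/def2-TZVP//B3LYP-D3(BJ)/def2-SVP, the gas phase, with a barrier measured from the reactant at its lowest located minimum.

For the climb to the saddle point, the calculation arrives at a barrier that comes to 36.0 kcal/mol above the reactant at its lowest located minimum, in electronic energy at ωB97M-V/def2-TZVP//B3LYP-D3(BJ)/def2-SVP in the gas phase.

The blind forecast of 27.0 kcal/mol for the barrier in electronic energy above the reactant at its lowest located minimum at ωB97M-V/def2-TZVP//B3LYP-D3(BJ)/def2-SVP in the gas phase came out 9.0 kcal/mol too low.

What if we start the count where the path itself starts? That choice yields a barrier that comes to 34.9 kcal/mol above the minimum at the reactant end of the path, in electronic energy at ωB97M-V/def2-TZVP//B3LYP-D3(BJ)/def2-SVP in the gas phase.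

Now let us keep the structures and vary the method. Level after level on the same structures (the saddle point and the minima on both sides, from B3LYP-D3(BJ)/def2-SVP), the barrier in electronic energy above the reactant at its lowest located minimum in the gas phase reads 25.1 kcal/mol at B3LYP-D3(BJ)/def2-SVP, 30.0 kcal/mol at M06-2X/6-311+G(d,p), 30.3 kcal/mol at ωB97X-D/6-311+G(d,p), 29.9 kcal/mol at ωB97X-D/def2-SVP and 36.0 kcal/mol at ωB97M-V/def2-TZVP.

We can also take the geometry's own level as our reference. Against that reference, in electronic energy in the gas phase, the change from B3LYP-D3(BJ)/def2-SVP to M06-2X/6-311+G(d,p)//B3LYP-D3(BJ)/def2-SVP raises the barrier, counted from the reactant at its lowest located minimum, by 4.9 kcal/mol. Moving along the row, in electronic energy in the gas phase, the change from B3LYP-D3(BJ)/def2-SVP to ωB97X-D/6-311+G(d,p)//B3LYP-D3(BJ)/def2-SVP raises the barrier, counted from the reactant at its lowest located minimum, by 5.2 kcal/mol. For the third comparison, in electronic energy in the gas phase, the change from B3LYP-D3(BJ)/def2-SVP to ωB97X-D/def2-SVP//B3LYP-D3(BJ)/def2-SVP raises the barrier, counted from the reactant at its lowest located minimum, by 4.8 kcal/mol.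

That leaves the place where the step leads.

The path ends with a 3.7 kcal/mol reaction energy between the minima at the two ends of the path, in electronic energy at ωB97M-V/def2-TZVP//B3LYP-D3(BJ)/def2-SVP in the gas phase.

The same path also carries a -4.7 kcal/mol reaction energy between the minima at the two ends of the path, in electronic energy at B3LYP-D3(BJ)/def2-SVP in the gas phase.

The step also has a 10.4 kcal/mol reaction energy between the separate, relaxed molecules of the two sides, in electronic energy at ωB97M-V/def2-TZVP//B3LYP-D3(BJ)/def2-SVP in the gas phase.

The blind forecast of 4.0 kcal/mol for the reaction energy in electronic energy between the separate, relaxed molecules of the two sides at ωB97M-V/def2-TZVP//B3LYP-D3(BJ)/def2-SVP in the gas phase came out 6.4 kcal/mol too low.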